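Student: If I only have the drawings of this ring opening, how close can I get to the transition state and its barrier?

Take it the way a forecaster did who saw nothing but the drawings. The forecaster thought at once of a single fragmentation in which a hydrogen crosses a small ring of reacting atoms. Let me lay the structures out and then retell that reasoning.

The reactant is `CC1(N)C[CH:7](O)[C:2]1(C)[OH:9]`, a ring of four carbon atoms. C2 carries a methyl group and the hydroxyl group whose oxygen is O9 and whose hydrogen is H9. Its ring neighbour C7 carries a hydroxyl group of its own. The other ring neighbour of C2 carries a methyl group and an amino group. The product is `CC(N)(C[CH2:7]O)[C:2](C)=[O:9]`, an open chain with a ketone at C2. Reading one drawing against the other, O9-H9 breaks, C7-C2 breaks, C7-H9 forms, and C2-O9 rises to a double bond. The atoms H9, O9, C2 and C7 are the ones that have to come round to one another.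

Now the reasoning. The forecaster pictured these four atoms as a cramped cycle at the saddle point, and it reasoned that the hydrogen would have to travel a poorly aligned route. A shift of that sort should be costly, in the forecaster's view. The forecaster judged that the substituents would help somewhat, and it thought that they could not take away the intrinsic cost of the four-centre shift. The barrier was therefore expected to be high.

For the look of the saddle point the forecaster counted bonds. It reasoned that the two bonds lost would be repaid by the new bond to hydrogen and the new carbonyl bond. The forecaster concluded that the energies of the two ends should lie close, with the opening of the small ring expected to tip the balance toward the product. From that near balance the forecaster inferred that the transition state would stand in the middle of the path. The hydrogen was expected to sit between its two partners, with the bond to oxygen stretched and the bond to carbon still elongated.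

Then the calculation, starting with geometry. At the outset the optimised structure has O9-H9 at 0.97 Å at the reactant end of the path and C7-C2 at 1.56 Å. The hydrogen's new partner comes next, and the saddle point shows C7-H9 at 1.51 Å at the transition state. The forecast of 1.50 Å for C7-H9 was 0.01 Å too short, which counts as a hit. On the oxygen side the same structure has O9-H9 at 1.32 Å. As for that distance, the forecast of 1.28 Å for O9-H9 was 0.04 Å too short, which counts as a hit. The ring bond stands there as C7-C2 at 1.96 Å.

How far has each bond come? A word on terms: by bond order is meant the Wiberg bond order in the IAO basis, by charge the IAO charge, at B3LYP-D3(BJ)/def2-SVP. By that count C7-H9 has made 22% of its change in bond order at the transition state, and O9-H9 has made 70% of its change in bond order. For the ring bond, C7-C2 has made 54% of its change in bond order. Over the set, on average the three forming and breaking bonds stand at 49% of their change in bond order. Where that puts the saddle point on the path is now settled: the blind forecast that the transition state would be central holds: this is a central transition state.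

Finally the energy, with its convention given once: what follows is electronic energy at ωB97M-V/def2-TZVP on geometries from B3LYP-D3(BJ)/def2-SVP in the gas phase wherever nothing else is named, with each barrier counted from the minimum at the reactant end of the path. Between its ends the step has a -11.3 kcal/mol reaction energy in electronic energy between the minima at the two ends of the path at ωB97M-V/def2-TZVP//B3LYP-D3(BJ)/def2-SVP in the gas phase. At this level the step is more downhill than the near balance that the forecaster expected. The climb to the saddle point comes out as a barrier of 75.7 kcal/mol in electronic energy above the minimum at the reactant end of the path at ωB97M-V/def2-TZVP//B3LYP-D3(BJ)/def2-SVP in the gas phase. Against this number, the blind forecast of 58.0 kcal/mol for the barrier in electronic energy above the minimum at the reactant end of the path at ωB97M-V/def2-TZVP//B3LYP-D3(BJ)/def2-SVP in the gas phase was 17.7 kcal/mol too low.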